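`CC(=O)[CH:3]=[N+:9]=[N-:5].c1cncc(C[C:1]#[CH:6])c1`

Five atoms make up the ring in which the bonds change: C3, N9, N5, C6 and C1. The reaction as drawn is `CC(=O)[CH:3]=[N+:9]=[N-:5].c1cncc(C[C:1]#[CH:6])c1>>CC(=O)[C@@H:3]1[N:9]=[N:5][CH:6]=[C:1]1Cc1cccnc1`. As drawn, from left to right, this step is a 1,3-dipolar cycloaddition of a diazo compound to an alkyne.

In the diazo compound `CC(=O)[CH:3]=[N+:9]=[N-:5]`, C3 carries a hydrogen and an acetyl group and is joined to N9, and N5 stands at the end of the chain. N9 bears the positive formal charge and N5 the negative one. In the alkyne `c1cncc(C[C:1]#[CH:6])c1`, C6 is the terminal carbon and keeps a hydrogen, while C1 carries a methylene group linked to a pyridine ring. The product `CC(=O)[C@@H:3]1[N:9]=[N:5][CH:6]=[C:1]1Cc1cccnc1` holds a five-membered ring, closed by two new bonds, C3-C1 and N5-C6, and it is drawn free of formal charges. C3-N9 drops to a single bond. C1-C6 is a triple bond in the alkyne and a double bond in the ring. N9-N5 is drawn double on both sides. The acetyl group and the pyridine ring lie outside the new ring, and every atom of the two reactants is found again in the product.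

With the bonds named, the open matters are the height of the barrier, the place of the transition state along the path, and how far the forming bonds have come there. For the changing bonds, the bond orders are of Wiberg's kind, in the IAO basis. For the energies, here the level is B3LYP-D3(BJ)/def2-SVP in the gas phase, energies are told in electronic energy and a barrier is measured from the complex of the two partners, save where something else is named. Along the path the bonds change in one stage.

The atoms to follow are C3 and C1, and N5 and C6: 26% into the stretch of the path in which the bonds change, the electronic energy at B3LYP-D3(BJ)/def2-SVP in the gas phase stands at 20.7 kcal/mol above the complex of the two partners; C3-C1 is 2.36 Å long (bond order 0.20), N5-C6 is 2.27 Å long (0.23).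

Where does the transition state lie? The transition state lies at 34% of the stretch of the path in which the bonds change. How high does it stand? The calculation gives a barrier of 21.7 kcal/mol in electronic energy above the complex of the two partners at B3LYP-D3(BJ)/def2-SVP in the gas phase. Beside it stands a barrier of 24.5 kcal/mol in electronic energy above the complex of the two partners at ωB97M-V/def2-TZVP//B3LYP-D3(BJ)/def2-SVP in the gas phase. Is this transition state early or late? Early or late is judged here by the bond orders: on average the two forming bonds have come 29% of their way at the transition state (early under 40%, late over 60%), which makes it early; the place on the way, in per cent of the stretch, is a second measure. The carbonyl group on C3 is s-trans at the transition state, its oxygen on the side of its bond to C3 away from the double bond C3-N9.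

Back to C3-C1 and N5-C6: 95% into the stretch of the path in which the bonds change, the electronic energy at B3LYP-D3(BJ)/def2-SVP in the gas phase stands at 31.0 kcal/mol below the complex of the two partners; C3-C1 is 1.57 Å long (bond order 0.95), N5-C6 is 1.57 Å long (1.01). At 95% of that stretch the path is not yet at its end: the energy there lies 9.0 kcal/mol above the minimum at the product end of the path. The step has a reaction energy of -40.0 kcal/mol in electronic energy between the minima at the two ends of the path at B3LYP-D3(BJ)/def2-SVP in the gas phase.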